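`C/[CH:9]=[C:7](\C)[N:8]=[C:1]=O>>C[C@H:9]1[N:8]2[C:1](=O)[C@@:7]21C`

Which of the two new bonds has come furthest at the transition state: the one from the isocyanate carbon to the alkene carbon that holds the nitrogen, or the one from the nitrogen to the other alkene carbon?

As drawn, the reactant is an open chain: a butene whose inner alkene carbon carries a methyl group and the nitrogen of an isocyanate group. The product is a bicycle of two three-membered rings that share one carbon-nitrogen bond, with the carbonyl group in one ring. C7-C1 forms and C9-N8 forms.

Reactant end of the path, transition state, product end: in that order, the Wiberg orders (IAO basis, at B3LYP-D3(BJ)/def2-SVP) of the bonds that change: C7-C1 0.01, 0.78, 0.98; C9-N8 0.03, 0.41, 0.92; C7-C9 1.80, 1.35, 0.99; C7-N8 1.05, 0.61, 0.72; N8-C1 1.96, 1.39, 1.07.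

C7-C1 joins the isocyanate carbon to the methyl-bearing alkene carbon, and C9-N8 joins the nitrogen to the alkene carbon that holds a hydrogen. In the calculation, among the bonds that form or break the one furthest along at the transition state is C7-C1, which forms, at 80% of its change in bond order; the one least far along is C9-N8, which forms, at 42%.

Over the bonds that form or break (C7-C1 and C9-N8), and not over those that only change their order, the synchronicity at the transition state comes to 0.69; at 1 all of them would have gone through the same share of their change in bond order.

In e, and once more in the order reactant end of the path, transition state, product end, the labelled atoms bear these IAO charges, at B3LYP-D3(BJ)/def2-SVP: C7 0.11, 0.04, 0.04; C9 -0.15, 0.05, 0.01; N8 -0.28, -0.35, -0.31; C1 0.49, 0.41, 0.44.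

C9 is the outer alkene carbon, with one hydrogen and one methyl group on it. On the labelled atoms, the largest shift toward positive charge among the labelled atoms on the way to the transition state is C9's: 0.20 e.

Most of the shift in charge on the labelled atoms is done by the transition state.

Reactant end of the path, transition state, product end: in that order, the sum of the Wiberg orders of the changing bonds that end at one atom: C9 (C9-N8 and C7-C9): 1.83, 1.76, 1.91, the transition state's neither the lowest nor the highest of the three by as much as 0.10.

For this closure of the isocyanate group onto the alkene, the calculation gives a barrier in electronic energy above the minimum at the reactant end of the path at ωB97M-V/def2-TZVP//B3LYP-D3(BJ)/def2-SVP in the gas phase that comes to 67.0 kcal/mol.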